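Bonds to make and break, read off `CC(C)[C:4]([CH:3]=[CH2:2])=[N+:5]=[N-:7]>>CC(C)[C:4]1=[CH:3][CH2:2][N:7]=[N:5]1`: C2-N7 forms, and the drawing breaks none. The step drawn here, read from left to right, is a 1,5-electrocyclisation of a vinyldiazo compound to a 3H-pyrazole. In the reactant `[CH2:2]=[CH:3][C:4](=[N+:5]=[N-:7])C(C)C`, C4 carries three groups: an isopropyl group, the vinyl group made up of C3 and C2, and the diazo unit made up of N5 and N7. N5 bears the formal plus charge, and N7, the terminal atom, bears the formal minus charge. C2 is the methylene end of the vinyl group, and it is the carbon that bonds to N7. C2-N7 closes a five-membered ring of C4, C3, C2, N7 and N5 in the product `CC(C)[C:4]1=[CH:3][CH2:2][N:7]=[N:5]1`, which has no formal charges. C3-C4 rises to a double bond, C2-C3 drops to a single bond, and C4-N5 drops to a single bond. Barriers are told in electronic energy, at B3LYP-D3(BJ)/def2-SVP; barriers are heights above the reactant at its lowest located minimum; nothing was optimised in a solvent model: the gas-phase geometries are kept, and the energy in such a model is computed on them as they are. In a conductor-like polarizable continuum model of acetonitrile this step's barrier is 24.8 kcal/mol; in the SMD (solvation model based on density) continuum model of acetonitrile it is 24.2 kcal/mol; that makes a shift of -0.6 kcal/mol. In the class as counted, 97 steps, a median shift of -0.6 kcal/mol is found, and a span of -0.7 kcal/mol to -0.3 kcal/mol for eight of ten; this step belongs to those counted and lies within that span. Should a further step of the class come up, the barrier in the conductor-like model of acetonitrile less 0.6 kcal/mol serves as the estimate of the one in the SMD model of acetonitrile; that estimate has a margin of 0.3 kcal/mol (so far does the span reach from its median); the margin is on the shift alone, not on how true either model is. Put to this step, the rule gives 24.8 kcal/mol less 0.6 kcal/mol, or 24.2 kcal/mol: to the tenth the barrier computed in the SMD model of acetonitrile; with nothing taken off the gap would be 0.6 kcal/mol.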